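`C[C:8]#[N+:1][CH2-:4].c1csc([C:2]#[CH:7])c1>>C[C:8]1=[N:1][CH2:4][C:2](c2cccs2)=[CH:7]1`

`C[C:8]#[N+:1][CH2-:4].CS[C:2]#[CH:7]>>CS[C:2]1=[CH:7][C:8](C)=[N:1][CH2:4]1`

Taken from left to right as drawn, each of the two reactions is a 1,3-dipolar cycloaddition of a nitrile ylide to an alkyne.

Both reactions start from the same nitrile ylide, with a methyl group on C8, nitrogen N1 in the middle and a methylene end at C4, and both end in a five-membered ring made of C8, N1, C4, C2 and C7. The other molecule on the left-hand side is a terminal alkyne, with a triple bond between C2 and C7 and a hydrogen on C7. The right-hand side of each reaction is one neutral ring compound, and the formal charges drawn on N1 and C4 are gone. Its two new bonds are C8-C7 and C4-C2. No bond is lost outright: the link between C2 and C7 is a double bond on the right-hand side, and the link between C8 and N1 is also a double bond there. The one group changed is the substituent on C2. In the 2-thienyl member a carbon of the thiophene ring is bonded to C2; in the methylthio member the sulfur is bonded to C2 and carries the methyl group. On both sides the group sits directly on C2, an atom whose bonds change, and on the right-hand side C2 is a ring atom between C4 and C7.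

At neither level is a structure relaxed again: reactants and products stand as optimised at B3LYP-D3(BJ)/def2-SVP; a difference of 1.0 kcal/mol or less is too close to call; above that, the lower reaction energy is the more negative or less positive one; a reaction energy is, for both members, the difference between the separate, relaxed molecules of the two sides, left-hand side subtracted from right-hand side; gas phase and electronic energy are common to the four reaction energies.

At B3LYP-D3(BJ)/def2-SVP the reaction energy of the 2-thienyl member is -95.8 kcal/mol and that of the methylthio member -97.4 kcal/mol: a difference of 1.6 kcal/mol, and the methylthio member lies lower.

The 2-thienyl member has a reaction energy of -98.8 kcal/mol at ωB97M-V/def2-TZVP, the methylthio member one of -100.2 kcal/mol; the two differ by 1.4 kcal/mol, with the methylthio member the lower.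

The difference, the methylthio member's reaction energy less the 2-thienyl member's, is itself a reaction energy: that of a formal exchange, the methylthio member's reaction run forwards and the 2-thienyl member's run backwards.

On going from B3LYP-D3(BJ)/def2-SVP to ωB97M-V/def2-TZVP the reaction energy of the 2-thienyl member shifts by -3.0 kcal/mol, the one of the methylthio member by -2.8 kcal/mol; the difference was -1.6 kcal/mol and becomes -1.4 kcal/mol: a change of 0.2 kcal/mol.

For 330 counted pairs from 305 reactions of the class, the median sizes are 2.9 kcal/mol for the shift of a reaction energy and 0.4 kcal/mol for the change of a difference; in eight pairs out of ten the change stays at 0.7 kcal/mol or less; ranking is possible at B3LYP-D3(BJ)/def2-SVP for 193 pairs: at ωB97M-V/def2-TZVP the ranking comes out the same in 174, opposite in none, too close to call in 19; the pairs counted for the class include this pair.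

For a pair of the class that was not counted, estimate the difference at ωB97M-V/def2-TZVP by the one at B3LYP-D3(BJ)/def2-SVP; eight times out of ten the two lie within 0.7 kcal/mol; of the 193 ranked pairs the ranking survives in 174; a difference changes by 0.4 kcal/mol in the median, a reaction energy on its own shifts by 2.9 kcal/mol: at least twice as much; the 0.7 kcal/mol reflects how the differences scatter, not how accurate either level is.

This pair: a change of 0.2 kcal/mol in the difference, within the 0.7 kcal/mol that covers eight pairs in ten; the ranking is the same both times: the methylthio member lies lower at B3LYP-D3(BJ)/def2-SVP and at ωB97M-V/def2-TZVP.

How often such an estimate holds was counted on some computed cases of the class; for further cases it may hold less often.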